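Groups at the reacting atoms, straight from the drawing `C[C:9]#[N+:6][CH2-:8].C1C[CH:1]=[CH:2]O1>>C[C:9]1=[N:6][CH2:8][C@@H:1]2CCO[C@H:2]12`: a methyl group on C9, the ring oxygen on C2, a ring methylene group on C1, and C8 as a bare methylene end. The step drawn here, read from left to right, is a 1,3-dipolar cycloaddition of a nitrile ylide to an alkene.

Note for later: in the ylide, N6 stands between C9 and C8 and carries the formal positive charge, C8 carries the formal negative one, and C9 is triply bonded to N6. The alkene is a five-membered ring of four carbons and one oxygen, with its double bond between C1 and C2. Two bonds form: C9-C2 and C8-C1. C2-C1 drops to a single bond. New in the product is a second five-membered ring, made of C9, N6, C8, C1 and C2, fused to the oxygen ring at C1 and C2. C9 now has a double bond to N6, and the formal charges are gone.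

Barriers from the separated molecules, in electronic energy, in the gas phase, on geometries optimised at B3LYP-D3(BJ)/def2-SVP. Between B3LYP-D3(BJ)/def2-SVP and B3LYP-D3(BJ)/def2-TZVP this step's barrier moves by +2.1 kcal/mol: from 5.5 kcal/mol to 7.6 kcal/mol. The moves of 250 steps computed alike in its class have the median +1.9 kcal/mol; eight of ten moves range from +1.4 kcal/mol to +2.6 kcal/mol: this step lies inside that span. Take what B3LYP-D3(BJ)/def2-SVP gives for the barrier of a next step computed alike, add the class's median, and the result estimates the B3LYP-D3(BJ)/def2-TZVP barrier within an allowance of 0.7 kcal/mol: in eight of ten cases or more a counted step stayed within the allowance. The bare distance between this step's two barriers is 2.1 kcal/mol; adding the median gives 7.4 kcal/mol and leaves 0.2 kcal/mol: within the allowance. This step does not belong to the 250 steps counted.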